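`C=C(C)[C:1]1=[CH:4][C:7](C)(C)[C:2]1=O`

An isopropenyl group sits on C1, one hydrogen on C4, two methyl groups on C7 and a carbonyl oxygen on C2. The reaction as drawn is `C=C(C)[C:1]1=[CH:4][C:7](C)(C)[C:2]1=O>>C=C(C)[C:1](=[C:2]=O)[CH:4]=[C:7](C)C`.

What is called its class here: steps of two public data sets, computed anew, whose bonds form, break and change in order between the same elements and in the same pattern as this one's.

What is the starting molecule? It is a cyclobutenone, with a four-membered carbon ring made up of C1, C4, C7 and C2. C1 and C4 share the ring's double bond. C7 is a quaternary carbon, bonded to C4, to C2 and to its two methyl groups. C2 is the carbonyl carbon, and its ring neighbours are C1 and C7.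

What stands next to the reacting atoms? The isopropenyl group is attached to C1 through its central carbon, which also carries a methyl group and a double bond to a terminal methylene. That double bond lies outside the ring, and none of its bonds is among those that change. C4 is bonded to C1, to C7 and to its hydrogen, and no bond to hydrogen changes in this step.

Which bonds change? C7-C2 breaks, and it is the one bond that is lost. No bond forms between atoms that were unbonded in the reactant. C1-C4 drops to a single bond. C7-C4 rises to a double bond, and so does C2-C1. At the saddle point the reacting atoms form a ring of four atoms.

What is new in the product? The molecule is now an open chain, a vinylketene. C2 bears just the oxygen and its double bond to C1, and C7, still with both methyl groups, is the end of a new alkene.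

Both barriers are electronic energies in the gas phase, counted from the minimum at the reactant end of the path, on geometries from B3LYP-D3(BJ)/def2-SVP.

Between B3LYP/def2-SVP and B3LYP-D3(BJ)/def2-SVP this step's barrier moves by -0.4 kcal/mol: from 26.7 kcal/mol to 26.3 kcal/mol. The 40 steps of its class computed alike show -0.4 kcal/mol in the median for that change, eight of ten between -0.7 kcal/mol and -0.1 kcal/mol: this step lies inside that span. For a next step of this class computed alike: add the class's median to the barrier at B3LYP/def2-SVP and allow for 0.3 kcal/mol: in eight of ten or more of these steps the sum lay that near the barrier at B3LYP-D3(BJ)/def2-SVP. For this step too the sum came within the allowance: 26.3 kcal/mol, 0.0 kcal/mol from its barrier at B3LYP-D3(BJ)/def2-SVP; without the median added the miss is 0.4 kcal/mol; this step is one of the 40 steps counted.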